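The forecaster could see the drawn structures and the bonds that change; it could see no energy and no length. The step as drawn runs `C1CC1[N+:9](=[CH2:1])[O-:5].COC(=O)C[C:7]#[C:8]C>>COC(=O)C[C:7]1=[C:8](C)[CH2:1][N:9](C2CC2)[O:5]1`. The step drawn here, read from left to right, is a 1,3-dipolar cycloaddition of a nitrone to an alkyne. Partner A is `[CH2:1]=[N+:9]([O-:5])C1CC1`, which bears C1, O5 and N9, and partner B is `C[C:8]#[C:7]CC(=O)OC`, which bears C7 and C8.

Start with what the drawing alone tells. In partner A, N9 carries the cyclopropyl ring and a formal positive charge, O5 carries a formal negative charge, and C1 is a bare methylene end. In partner B, C8 bears a methyl group and C7 bears a methylene that leads on to the ester group. C1-C8 forms and O5-C7 forms, so a five-membered ring closes through C1, N9, O5, C7 and C8. C1-N9 drops to a single bond, and the triple bond between C7 and C8 ends as the double bond of the ring.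

The forecaster reasoned that the alkyne was not strongly activated, with substituents on both carbons and the ester group one carbon removed from C7. It thought that bringing two molecules together would add a further free-energy cost. The forecaster inferred its figure for the barrier from those two points. For the saddle point itself, the forecaster pictured both forming bonds as long. The forecaster reasoned that C1 should bond a little more readily than O5, being the softer end of partner A. It expected a shorter C1-C8 than O5-C7 on that account. The forecaster judged that forming two new bonds would release energy, and that the transition state should lie early.

Now to the calculation, starting with the geometry. The saddle point it locates has a single imaginary frequency of 411i cm-1, and along the path the bonds change in one stage. The optimised structure shows C1-C8 measuring 2.13 Å at the transition state. The forecast of 2.20 Å for C1-C8 turned out 0.07 Å too long, which counts as a hit. On the oxygen side the structure has O5-C7 measuring 2.14 Å. The forecast of 2.30 Å for O5-C7 turned out 0.16 Å too long. For scale, the path ends with C1-C8 measuring 1.51 Å at the product end of the path and O5-C7 measuring 1.37 Å. In the motion across the saddle point, C1-C8 makes up 67% of the stretching of the two forming bonds in the imaginary mode, and O5-C7 makes up 33% of the stretching of the two forming bonds in the imaginary mode.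

By bond order is meant the Wiberg bond order in the IAO basis, by charge the IAO charge, at B3LYP-D3(BJ)/def2-SVP. The two new bonds carry a C1-C8 bond order of 0.37 at the transition state and an O5-C7 bond order of 0.30. The bonds already present carry a C1-N9 bond order of 1.37, a C8-C7 bond order of 2.40 and an N9-O5 bond order of 1.22. Bond by bond, C1-C8 stands at 37% of its change in bond order, and O5-C7 stands at 29% of its change in bond order. The two forming bonds have made 33% of their change in bond order on average. The ring closure has a synchronicity of 0.87 at the transition state. The blind forecast that the transition state would be early holds: this is an early transition state.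

Next comes the energy of the step. Unless something else is named, an energy here is a free energy (low modes after Grimme, 1 M) at ωB97M-V/def2-TZVP on geometries from B3LYP-D3(BJ)/def2-SVP in the gas phase and a barrier is counted from the separated molecules. Looking at the orbitals of the two partners, the gap from the HOMO of partner A to the LUMO of partner B at B3LYP-D3(BJ)/def2-SVP, 6.4 eV, and the gap from the HOMO of partner B to the LUMO of partner A at B3LYP-D3(BJ)/def2-SVP, 6.2 eV, are about the same. Reshaping the partners takes 14.1 kcal/mol of electronic energy to distort partner A into its transition-state shape at B3LYP-D3(BJ)/def2-SVP in the gas phase and 12.9 kcal/mol of electronic energy to distort partner B into its transition-state shape at B3LYP-D3(BJ)/def2-SVP in the gas phase. Against that cost stands an electronic interaction energy of -19.1 kcal/mol between the two distorted partners at the transition state at B3LYP-D3(BJ)/def2-SVP in the gas phase. Still in electronic energy, the step has a barrier that comes to 8.0 kcal/mol above the separated molecules, in electronic energy at B3LYP-D3(BJ)/def2-SVP in the gas phase. A change of medium was also tried on that electronic climb. At B3LYP-D3(BJ)/def2-SVP, in electronic energy, the SMD (solvation model based on density) continuum model of toluene in place of the gas phase raises the barrier, counted from the separated molecules, by 2.8 kcal/mol. At B3LYP-D3(BJ)/def2-SVP, in electronic energy, the SMD (solvation model based on density) continuum model of acetonitrile in place of the gas phase raises the barrier, counted from the separated molecules, by 4.1 kcal/mol. Over the whole step the calculation has a reaction energy of -35.6 kcal/mol between the separate, relaxed molecules of the two sides, in free energy (low modes after Grimme, 1 M) at ωB97M-V/def2-TZVP//B3LYP-D3(BJ)/def2-SVP in the gas phase. On the geometries optimised at B3LYP-D3(BJ)/def2-SVP, the saddle point's and those of the minima on both sides, the barrier in free energy (low modes after Grimme, 1 M) above the separated molecules in the gas phase comes to 21.9 kcal/mol at B3LYP-D3(BJ)/def2-SVP, 25.2 kcal/mol at M06-2X/6-31G(d), 25.9 kcal/mol at PBE0-D3(BJ)/def2-TZVP, 24.8 kcal/mol at ωB97X-D/def2-SVP and 27.9 kcal/mol at ωB97M-V/def2-TZVP. The blind forecast of 23.0 kcal/mol for the barrier in free energy (low modes after Grimme, 1 M) above the separated molecules at ωB97M-V/def2-TZVP//B3LYP-D3(BJ)/def2-SVP in the gas phase turned out 4.9 kcal/mol too low.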